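The question is how high the barrier is for the step `[H]/N=[CH:5]\[C:8](N)=[C:7]=N>>[H]/N=[CH:7]/[C:8](N)=[C:5]=N`, how long the two bonds to the migrating hydrogen are at the saddle point, and where on the path that saddle point lies.

The forecaster saw the two structures, the list of bonds that change, the level and the medium. It saw no number of the calculation.

The drawing itself shows this much. In the reactant, C5 carries H5 and a double bond to a nitrogen that bears its own hydrogen. C8 stands between C5 and C7 and carries the amino group. C8 is doubly bonded to C7, and C7 is doubly bonded to a terminal nitrogen. In the product, the former H5 stands on C7, and C7 now has the double bond to a nitrogen that bears a hydrogen. C5 now sits in the cumulated unit, with double bonds to C8 and to its nitrogen. H5 therefore moves from C5 across C8 to C7. The C7-H5 bond forms and the C5-H5 bond breaks. C8-C5 rises to a double bond and C8-C7 drops to a single bond.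

From there the forecast ran as follows. The forecaster pictured H5 bridging C5 and C7 over C8. It reasoned that H5 would be poorly bonded to both carbons on its way across, and that the C5-C8-C7 angle would have to pinch inward. The forecaster argued that the orbital phase relation along the three-carbon framework would be unfavorable. The amino group on C8 and the imine nitrogens should lower the cost somewhat. The forecaster concluded that the cost would still outweigh that relief and named a figure for the barrier. Both partial bonds to H5 should be stretched to similar lengths, the forecaster thought, at the usual value for a hydrogen shared between two carbons. The forecaster judged the two ends to be chemically equivalent and reactant and product to be near-degenerate. It concluded that the transition state would be central.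

Now the calculation. At the transition state the reacting atoms form a ring of four atoms. The path runs in one stage. The saddle point shows a single imaginary frequency of 1426i cm-1. In the motion along that mode, of the stretching of the two forming and breaking bonds in the imaginary mode, C5-H5 makes up 51%, and of the stretching of the two forming and breaking bonds in the imaginary mode, C7-H5 makes up 49%.

The bond that H5 leaves comes up for inspection now: the optimised structures have C5-H5 measuring 1.10 Å at the reactant end of the path and C5-H5 measuring 1.43 Å at the transition state. The forecast of 1.42 Å for C5-H5 came out 0.01 Å too short, which counts as a hit.

On the other carbon, the path ends with C7-H5 measuring 1.10 Å at the product end of the path, and the saddle point has C7-H5 measuring 1.44 Å at the transition state. The forecast of 1.42 Å for C7-H5 came out 0.02 Å too short, which counts as a hit.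

Where the saddle point lies on the path is the next matter. Bond orders are Wiberg bond orders in the IAO basis and charges are IAO charges, at B3LYP-D3(BJ)/def2-SVP. The two bonds to the hydrogen show a bond order of 0.42 for C5-H5 at the transition state and a bond order of 0.42 for C7-H5. The framework shows a bond order of 1.29 for C8-C5 and a bond order of 1.28 for C8-C7. On the atoms, H5 carries 0.13 e on H5 at the reactant end of the path and 0.07 e on H5 at the transition state. For C5 the computed values are 0.02 e on C5 at the reactant end of the path and 0.11 e on C5 at the transition state, and for C7 they are 0.23 e on C7 at the reactant end of the path and 0.11 e on C7 at the transition state. In terms of progress, C5-H5 has covered 54% of the way to its product bond order, and C7-H5 has covered 46% of the way to its product bond order. The two forming and breaking bonds have made 50% of their change in bond order on average. The blind forecast that the transition state would be central holds: this is a central transition state.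

What remains is the height of the path. Unless something else is named, an energy here is an electronic energy at M06-2X/def2-TZVP on geometries from B3LYP-D3(BJ)/def2-SVP in the gas phase, and a barrier is counted from the minimum at the reactant end of the path. The two ends are linked by a -1.8 kcal/mol reaction energy in electronic energy between the minima at the two ends of the path at M06-2X/def2-TZVP//B3LYP-D3(BJ)/def2-SVP in the gas phase. On the geometries optimised at B3LYP-D3(BJ)/def2-SVP, the saddle point's and those of the minima on both sides, the barrier in electronic energy above the minimum at the reactant end of the path in the gas phase comes to 50.3 kcal/mol at B3LYP-D3(BJ)/def2-SVP, 56.1 kcal/mol at ωB97M-V/def2-TZVP and 56.8 kcal/mol at M06-2X/def2-TZVP. The blind forecast of 58.0 kcal/mol for the barrier in electronic energy above the minimum at the reactant end of the path at M06-2X/def2-TZVP//B3LYP-D3(BJ)/def2-SVP in the gas phase came out 1.2 kcal/mol too high, which counts as a hit.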